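`Fc1ccc([N:4]=[N+:9]=[N-:1])cc1.O=[N+]([O-])[CH:2]=[CH2:3]>>O=[N+]([O-])[C@@H:2]1[N:1]=[N:9][N:4](c2ccc(F)cc2)[CH2:3]1`

`Fc1ccc([N:4]=[N+:9]=[N-:1])cc1.N#CC[CH:2]=[CH2:3]>>N#CC[C@H:2]1[N:1]=[N:9][N:4](c2ccc(F)cc2)[CH2:3]1`

Each of the two reactions drawn here, read from left to right, is a 1,3-dipolar cycloaddition of an azide to an alkene.

Same in both: the azide, para-fluorophenyl azide, a benzene ring with fluorine opposite the azide chain. That chain runs N4, N9, N1, with N4 on the ring, N9 the central nitrogen with the formal plus charge and N1 the terminal nitrogen with the formal minus charge. Also the same: the alkene unit, C2 double-bonded to C3, where C3 is a bare methylene end and C2 carries one hydrogen and the substituent.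

Bond changes, told once for both: N4-C3 forms, between the ring-bearing nitrogen and the methylene end; N1-C2 forms, between the terminal nitrogen and the substituted carbon; C3-C2 and N4-N9 each drop to a single bond. No bond breaks as drawn.

The changed group is the one on C2. In the nitro member the alkene is nitroethene, and the nitro group is bonded through its nitrogen directly to C2. In the cyanomethyl member the alkene is allyl cyanide, and the cyanomethyl group is bonded through its methylene carbon to C2, with the cyano group on that methylene carbon. Either way the group stands on an atom of a forming bond, N1-C2.

Products: each is a triazoline, a five-membered ring of N1, N9, N4, C3 and C2, with a double bond between N1 and N9, the para-fluorophenyl ring on N4, and the varied group on C2, a stereocentre drawn as one enantiomer.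

The numbers compared are electronic energies at B3LYP-D3(BJ)/def2-SVP; both media are asked on one set of geometries, optimised in the gas phase; at 1.0 kcal/mol or less a gap counts as too close to call; both members' barriers are counted from the separated molecules.

The nitro member's barrier stands at 10.1 kcal/mol and the cyanomethyl member's at 11.7 kcal/mol in the gas phase: the nitro member has the lower one, by 1.6 kcal/mol.

In a conductor-like polarizable continuum model of toluene one finds a barrier of 10.9 kcal/mol for the nitro member and of 12.9 kcal/mol for the cyanomethyl member, a gap of 2.0 kcal/mol with the nitro member as the lower.

Between the gas phase and the conductor-like model of toluene the two barriers move by +0.8 kcal/mol (the nitro member) and +1.2 kcal/mol (the cyanomethyl member); the gap between the two, counted as the cyanomethyl member's barrier less the nitro member's, changes from +1.6 kcal/mol to +2.0 kcal/mol, by 0.4 kcal/mol.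

Over 490 counted pairs, made of 505 reactions of this class, the sizes of the moves have these medians: 0.8 kcal/mol for a barrier, 0.3 kcal/mol for a gap; for eight of ten gaps the move is 0.6 kcal/mol or less; among the 278 pairs with a called gap in the gas phase the order is the same in the conductor-like model of toluene for 253, the other way round for none and too close to call for 25; this pair is among those counted.

For a further pair of this class, what the gap is in the gas phase serves as the estimate in the conductor-like model of toluene, and 0.6 kcal/mol is what eight of ten keep within; against a gap's 0.3 kcal/mol, a barrier's own median move is 0.8 kcal/mol: twice as much or more; how true the continuum model is lies outside these numbers.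

This pair's gap moves by 0.4 kcal/mol, within the 0.6 kcal/mol that eight of ten keep; the pair's order holds: the nitro member has the lower barrier in the gas phase and in the conductor-like model of toluene.

How often such an estimate holds was counted on some computed cases of the class; for further cases it may hold less often.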